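`[C@H]1(C([C@]2(O[C@]23CC(C)(C)C[C@@H]3[C@@H]1C)[C:5](C(=O)O)=[CH2:9])=O)O.F[C:4](F)F`

What does it take for the trifluoromethyl radical to bond to this substrate?

Good question, and we can take it one structure at a time. How far apart are C4 and C9 in the transition structure, and how high is the barrier to reach it? We begin with the reaction as drawn: `[C@H]1(C([C@]2(O[C@]23CC(C)(C)C[C@@H]3[C@@H]1C)[C:5](C(=O)O)=[CH2:9])=O)O.F[C:4](F)F>>CC1(C[C@@]23O[C@@]2(C(=O)[C@H]([C@H]([C@H]3C1)C)O)[C:5](C(O)=O)[CH2:9][C:4](F)(F)F)C`

The change drawn is an attack of a carbon radical at the methylene carbon of an alkene that bears a carbonyl group.

Now read the drawing. In the substrate, C5 and C9 share the double bond. C9 is the methylene end, with two hydrogens. C5 carries the carboxylic acid group and is joined to a carbon of a three-membered ring that contains one oxygen. C4 is the radical carbon, and it carries three fluorines. One bond forms, C9-C4, and C9-C5 drops to a single bond. In the product, C5 is drawn as the radical carbon.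

What do the two bonds look like at the transition state? The calculation gives C9-C4 measuring 2.45 Å in the transition state and a C9-C5 distance of 1.34 Å at the transition state. For comparison, the two sides of the reaction give C9-C5 measuring 1.33 Å at the reactant end and a C9-C5 distance of 1.49 Å at the path's end. The new bond in the product has a C9-C4 separation of 1.52 Å at the path's product end.

What is the barrier, then? For the energies, gas-phase electronic energy is meant, counted from the partners' complex. Both energies and geometries were produced by OrbMol v2, a neural network potential. In the calculation, the step has a barrier of 2.3 kcal/mol. And where does the step finish? Its computed outcome is a -40.4 kcal/mol reaction energy, between the path's two minima. A single conformer and arrangement of the partners was followed, and a lower one may exist. The potential was built to copy ωB97M-V with def2-TZVPD.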